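Which bonds have to be made and broken in `Clc1cccc([N:5]=[N+:8]=[N-:7])c1.N#C[C:1](C#N)=[CH2:9]>>N#C[C:1]1(C#N)[N:5](c2cccc(Cl)c2)[N:8]=[N:7][CH2:9]1`? As drawn, from left to right, this step is a 1,3-dipolar cycloaddition of an azide to an alkene. Start with the making: N5-C1 forms and N7-C9 forms. And the breaking? No atom leaves its partner here; N5-N8 drops to a single bond, and C1-C9 drops to a single bond. Now look at the two molecules you start from. The first, `[N-:7]=[N+:8]=[N:5]c1cccc(Cl)c1`, is an aryl azide: a benzene ring with a chlorine atom meta to the azide group, whose three nitrogens run in a chain from N5 through N8 to N7. You will see a formal positive charge drawn on N8 and a formal negative charge on N7. The second, `[CH2:9]=[C:1](C#N)C#N`, is an alkene whose two carbons are C1 and C9. What sits at the four reacting atoms? N5 carries the aryl ring, and N7 is the terminal nitrogen, with no substituent. C1 carries two cyano groups, and C9 carries two hydrogens, which makes it the methylene end of the alkene. What comes out? You get `N#C[C:1]1(C#N)[CH2:9][N:7]=[N:8][N:5]1c1cccc(Cl)c1`, a five-membered ring that runs C1, N5, N8, N7, C9, with no formal charge on any atom. Every barrier here is an electronic energy at B3LYP-D3(BJ)/def2-SVP; a solvent model enters by single points alone, on the geometries optimised in the gas phase; as its zero a barrier has the separated molecules. The barrier of this step is 11.2 kcal/mol in the gas phase, 11.6 kcal/mol in a conductor-like polarizable continuum model of toluene, a shift of +0.4 kcal/mol with the change of medium. With 759 steps of this class counted, the shift of the barrier has +0.9 kcal/mol as its median and +0.4 kcal/mol to +1.6 kcal/mol as the span of eight in ten; this step is one of the counted; it lies at the lower edge of that span. For a further step that belongs to this class, the barrier in the conductor-like model of toluene is estimated as the one in the gas phase plus 0.9 kcal/mol, plus or minus 0.7 kcal/mol (so far does the span reach from its median); the margin is as wide as the shift scatters in the class and says nothing of a model's accuracy; more than half of the median shift is margin here (0.7 kcal/mol of 0.9 kcal/mol): the direction carries to a further step, the size much less so. Worked through for this step, 11.2 kcal/mol plus 0.9 kcal/mol equals 12.1 kcal/mol, and the calculation in the conductor-like model of toluene has 11.6 kcal/mol; the gap, 0.5 kcal/mol, lies inside the margin; had nothing been added, only 0.4 kcal/mol would lie between the two: this step is served better without the rule. On the same geometries the more reliable ωB97M-V/def2-TZVP gives this step a gas-phase barrier of 18.2 kcal/mol.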